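`C[N:8]([C:7](CC#N)=[O:3])[SiH:1](C)C`

A bond to make, Si1-O3, and a bond to break, Si1-N8, define the step `C[N:8]([C:7](CC#N)=[O:3])[SiH:1](C)C>>C/[N:8]=[C:7](\CC#N)[O:3][SiH:1](C)C`. The reactant is a carboxamide whose nitrogen, N8, bears three substituents: a methyl group, the carbonyl carbon C7 and a dimethylsilyl group attached through Si1. Besides N8, Si1 holds one hydrogen and two methyl groups. C7 holds the carbonyl oxygen O3 and a methylene group that carries the cyano group. The dimethylsilyl group changes its partner: it is attached to N8 in the reactant and to O3 in the product, and N8 and O3 are both bonded to C7. Two further bonds change at C7 in the same step. N8-C7, a single bond in the reactant, rises to a double bond, and C7-O3, a double bond in the reactant, drops to a single bond. Counting bonds atom by atom shows how the four changes balance. Si1 has four bonds at each end of the step, one of them moved from N8 to O3. N8 trades its single bond to silicon for a second bond to C7, and O3 trades its second bond to C7 for a single bond to silicon. C7 has four bonds to its three neighbours at both ends, with the double bond moved from O3 to N8. The methyl group on N8, the methylene group and the cyano group keep their connections as drawn. Neither structure carries a formal charge, and both hold the same atoms, so the step is an isomerisation. The product, a silyl imidate, holds a carbon-nitrogen double bond where the reactant holds a carbon-oxygen double bond.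

No structure was relaxed in a solvent: each number there rests on single points at the gas-phase geometries and is set against the gas phase; energies are electronic, at B3LYP-D3(BJ)/def2-SVP, the barrier counted from the minimum at the reactant end of the path; 0.5 kcal/mol or less counts as about the same. The calculation finds a barrier of 17.8 kcal/mol in the gas phase for this transfer of silicon from N8 to O3. In the conductor-like model acetonitrile raises the barrier by 0.4 kcal/mol and toluene raises it by 0.2 kcal/mol: both count as about the same as in the gas phase. In SMD acetonitrile leaves the barrier unchanged to the tenth of a kcal/mol and toluene raises it by 0.1 kcal/mol: both count as about the same as in the gas phase. Which of the two continuum models is used, the conductor-like one or SMD, moves the barrier by no more than 0.5 kcal/mol for either solvent. The charges are IAO charges. The labelled atoms are the silicon Si1, the oxygen O3, the carbon C7 and the nitrogen N8: at them Si1-O3 forms, Si1-N8 breaks, N8-C7 rises to a double bond and C7-O3 drops to a single bond. At the transition state the labelled atoms bear about as much charge, signs aside, as at the reactant end of the path. Take 100 steps computed alike whose labelled atoms bear about as much charge, signs aside, at the transition state: acetonitrile in the conductor-like model lowers the barrier in 51 of them, leaves it about the same in 33 and raises it in 16; this step is among the 33 with about the same barrier; in SMD acetonitrile leaves this step's barrier about the same.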